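`COC/[N:8]=[C:2](\C)[O:7][C:5](C)=O>>COC[N:8]([C:2](C)=[O:7])[C:5](C)=O`

`C[C:5](=O)[O:7]/[C:2](C)=[N:8]/c1ccncc1>>C[C:5](=O)[N:8](c1ccncc1)[C:2](C)=[O:7]`

As drawn, from left to right, either reaction is a Mumm rearrangement.

One change separates the two structures: the group on N8. The methoxymethyl member has a methylene carbon bonded to N8, and that carbon carries a methoxy oxygen. The 4-pyridyl member has a pyridine ring there, joined through the ring carbon opposite the ring nitrogen. The rest of each reactant is the same. C2 bears a methyl group, a double bond to N8 and a single bond to O7, and O7 carries an acetyl group through its carbonyl carbon, C5. So each reactant is an isoimide.

The bond changes are also the same for both: N8-C5 forms and O7-C5 breaks. C2-O7 rises to a double bond, and C2-N8 drops to a single bond. C5 keeps its methyl group and its own carbonyl oxygen.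

The varied group stands directly on a reacting atom, N8, the atom where the new bond forms. The methoxy oxygen and the ring nitrogen lie beyond the carbon attached to N8.

Each product is an imide: N8 holds the acetyl group built on C2, the acetyl group built on C5, and the varied group, intact.

Gaps of 1.0 kcal/mol or less are left uncalled; the barriers are given in electronic energy, all of them at B3LYP-D3(BJ)/def2-SVP; both members' barriers are counted from the reactant at its lowest located minimum; no structure is optimised anew in the solvent model: the geometries are the gas-phase ones.

In the gas phase the calculation gives 16.4 kcal/mol for the methoxymethyl member and 18.1 kcal/mol for the 4-pyridyl member; the methoxymethyl member's is the lower by 1.7 kcal/mol.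

The methoxymethyl member comes to a barrier of 16.1 kcal/mol in a conductor-like polarizable continuum model of acetonitrile, the 4-pyridyl member to one of 17.3 kcal/mol; between the two lies a gap of 1.2 kcal/mol, the methoxymethyl member being the lower.

Between the gas phase and the conductor-like model of acetonitrile the two barriers move by -0.3 kcal/mol (the methoxymethyl member) and -0.8 kcal/mol (the 4-pyridyl member); taken as the 4-pyridyl member's barrier less the methoxymethyl member's, the gap is +1.7 kcal/mol in the gas phase and +1.2 kcal/mol in the conductor-like model of acetonitrile, a move of 0.5 kcal/mol.

Taking the counted pairs of the class together, 141 pairs of 117 reactions, a barrier's move has a median size of 0.7 kcal/mol, a gap's move one of 0.5 kcal/mol, and eight of ten gaps move by no more than 1.1 kcal/mol; where the gap is called in the gas phase, in 74 pairs, the order holds in the conductor-like model of acetonitrile in 55, turns in none and is too close to call in 19; this pair is one of those counted.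

Turning to a further pair of the class, carry the gap over from the gas phase to the conductor-like model of acetonitrile unchanged and allow 1.1 kcal/mol, which covers eight cases of ten; against a gap's 0.5 kcal/mol, a barrier's own median move is 0.7 kcal/mol: more, but not twice as much; what is counted is what the change of medium does to a pair's gap, not the error of the continuum model.

With 0.5 kcal/mol, the move of this pair's gap lies within the allowance of 1.1 kcal/mol; and the order stands: the lower barrier is the methoxymethyl member's in the gas phase and in the conductor-like model of acetonitrile.

How often such an estimate holds was counted on some computed cases of the class; for further cases it may hold less often.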